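How high is the barrier of the step `CS(=O)(=O)[N:9]=[N+:7]=[N-:1].C[C:6](C1CC1)=[CH2:3]>>CS(=O)(=O)[N:9]1[N:7]=[N:1][C@@:6](C)(C2CC2)[CH2:3]1`, and what exactly does that number count?

Two bonds have to be made: N9-C3 forms, and N1-C6 forms. C3-C6 drops to a single bond, and N9-N7 drops to a single bond. The new ring holds five atoms, N9, N7, N1, C6 and C3, with the sulfonyl group on N9 and the methyl and cyclopropyl groups on C6. The formal charges on N7 and N1 are gone in the product as drawn. As drawn, from left to right, this step is a 1,3-dipolar cycloaddition of an azide to an alkene.

What is the height of the saddle point between the two ends of this step? How does that height depend on the kind of energy? From which starting point is it counted?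

The setting, unless another is named: electronic energy, ωB97M-V/def2-TZVP//B3LYP-D3(BJ)/def2-SVP, the gas phase, with a barrier measured from the separated molecules. The saddle point has a 19.8 kcal/mol barrier above the separated molecules, in electronic energy at ωB97M-V/def2-TZVP//B3LYP-D3(BJ)/def2-SVP in the gas phase. Zero-point energy is the next term, and with it the step has a 20.9 kcal/mol barrier above the separated molecules, in electronic energy with zero-point energy at ωB97M-V/def2-TZVP//B3LYP-D3(BJ)/def2-SVP in the gas phase. Enthalpy comes next, with a 20.3 kcal/mol barrier above the separated molecules, in enthalpy at ωB97M-V/def2-TZVP//B3LYP-D3(BJ)/def2-SVP in the gas phase.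

The free energy of activation is the Gibbs free energy of the transition state minus that of the starting point, the quantity that enters the rate constant. For this step the calculation finds a 34.2 kcal/mol barrier above the separated molecules, in free energy (harmonic, 1 atm) at ωB97M-V/def2-TZVP//B3LYP-D3(BJ)/def2-SVP in the gas phase. A different treatment of the low modes brings a 34.7 kcal/mol barrier above the separated molecules, in free energy (low modes after Grimme, 1 atm) at ωB97M-V/def2-TZVP//B3LYP-D3(BJ)/def2-SVP in the gas phase. A change of standard state leads to a 32.3 kcal/mol barrier above the separated molecules, in free energy (harmonic, 1 M) at ωB97M-V/def2-TZVP//B3LYP-D3(BJ)/def2-SVP in the gas phase. With both changes the step has a 32.8 kcal/mol barrier above the separated molecules, in free energy (low modes after Grimme, 1 M) at ωB97M-V/def2-TZVP//B3LYP-D3(BJ)/def2-SVP in the gas phase.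

All these values start from the separated molecules. The two partners also form a complex at the reactant end of the path, and this minimum is a starting point of its own. Counted from there, the step shows a 25.4 kcal/mol barrier above the complex of the two partners, in electronic energy at ωB97M-V/def2-TZVP//B3LYP-D3(BJ)/def2-SVP in the gas phase. The free energy from the same zero comes to a 28.5 kcal/mol barrier above the complex of the two partners, in free energy (harmonic, 1 atm) at ωB97M-V/def2-TZVP//B3LYP-D3(BJ)/def2-SVP in the gas phase. How far apart do the two zeros lie? Counted from the complex of the two partners the barrier in electronic energy at B3LYP-D3(BJ)/def2-SVP in the gas phase is 9.3 kcal/mol higher than counted from the separated molecules. Keep basis-set superposition in mind: with a double-zeta basis, partners that sit close use each other's basis functions, so the complex and the saddle point both come out a few kcal/mol too low relative to the separated molecules.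

Where does the step lead? The step shows a -20.0 kcal/mol reaction energy between the minima at the two ends of the path, in electronic energy at B3LYP-D3(BJ)/def2-SVP in the gas phase. The path ends with a -25.6 kcal/mol reaction energy between the minima at the two ends of the path, in electronic energy at ωB97M-V/def2-TZVP//B3LYP-D3(BJ)/def2-SVP in the gas phase.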